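`CO[C:8]1=[CH:2]C[CH:5]=[CH:1]1.C[N:4]=[O:7]`

Two bonds have to be made here: C2-N4 forms and C5-O7 forms. No bond is broken outright. Inside the diene, C2-C8 drops to a single bond, C1-C5 drops to a single bond, and C8-C1 rises to a double bond. In the nitroso partner, N4-O7 drops to a single bond.

The diene is `CO[C:8]1=[CH:2]C[CH:5]=[CH:1]1`, a five-membered carbocycle with a methoxy group on C8. Its two ends are C2 and C5, joined through the ring's one methylene carbon. The other partner is `C[N:4]=[O:7]`, a nitrogen-oxygen double bond with a methyl group on N4. The nitrogen goes to C2, the carbon next to the methoxy-bearing C8, and the oxygen goes to C5. The product `COC1=C[C@@H]2C[C@H]1N(C)O2` is bicyclic, with the methylene carbon as a bridge and the methoxy group still on the remaining double bond. With its labels the whole change is `CO[C:8]1=[CH:2]C[CH:5]=[CH:1]1.C[N:4]=[O:7]>>CO[C:8]1=[CH:1][C@@H:5]2C[C@H:2]1[N:4](C)[O:7]2`.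

At the saddle point the reacting atoms C2, C8, C1, C5, O7 and N4 form a ring of six, and the approach is endo. The saddle point and the minima on both sides were optimised at B3LYP-D3(BJ)/def2-SVP; every other level is a single point on those structures.

For somebody planning to quote a barrier for this cycloaddition, the practical questions are these. How high is the climb at the level that found the geometries? How many kilocalories separate that number from the one obtained at each other level, and in which direction?

A convention comes before any energy: energies are given in electronic energy at B3LYP-D3(BJ)/def2-SVP in the gas phase, unless something else is named, and a barrier is counted from the separated molecules.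

The shifts come next, starting with the smaller Pople-type basis set. With the dispersion term left out, in electronic energy in the gas phase, the change from B3LYP-D3(BJ)/def2-SVP to B3LYP/6-31G(d)//B3LYP-D3(BJ)/def2-SVP raises the barrier, counted from the separated molecules, by 6.7 kcal/mol. With the dispersion term kept, in electronic energy in the gas phase, the change from B3LYP-D3(BJ)/def2-SVP to B3LYP-D3(BJ)/6-31G(d)//B3LYP-D3(BJ)/def2-SVP moves the barrier, counted from the separated molecules, by 0.1 kcal/mol, which counts as about the same. For the triple-zeta single point, in electronic energy in the gas phase, the change from B3LYP-D3(BJ)/def2-SVP to B3LYP-D3(BJ)/def2-TZVP//B3LYP-D3(BJ)/def2-SVP raises the barrier, counted from the separated molecules, by 4.6 kcal/mol.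

Now the barriers themselves, in the same order. The starting value for this saddle point is a barrier of 3.8 kcal/mol in electronic energy above the separated molecules at B3LYP-D3(BJ)/def2-SVP in the gas phase. The single point free of the dispersion term yields a barrier of 10.5 kcal/mol in electronic energy above the separated molecules at B3LYP/6-31G(d)//B3LYP-D3(BJ)/def2-SVP in the gas phase. Its dispersion-corrected counterpart comes out as a barrier of 3.6 kcal/mol in electronic energy above the separated molecules at B3LYP-D3(BJ)/6-31G(d)//B3LYP-D3(BJ)/def2-SVP in the gas phase. The remaining single point is a barrier of 8.3 kcal/mol in electronic energy above the separated molecules at B3LYP-D3(BJ)/def2-TZVP//B3LYP-D3(BJ)/def2-SVP in the gas phase.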